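`C[C:3]1(C)[S:5][CH:1]=[CH:2][CH:6]=[C:9]1c1c(F)c(F)c(F)c(F)c1F`

Notes for later, on this one step. Two methyl groups sit on C3, the saturated ring carbon bonded to S5. The next ring atom, C9, carries the pentafluorophenyl group. On the other side of S5 stands C1, a ring carbon with one hydrogen, double-bonded to C2. C2 is single-bonded to C6, and C6 is double-bonded to C9.

The reaction to work through is `C[C:3]1(C)[S:5][CH:1]=[CH:2][CH:6]=[C:9]1c1c(F)c(F)c(F)c(F)c1F>>C[C:3](C)=[C:9](c1c(F)c(F)c(F)c(F)c1F)/[CH:6]=[CH:2]\[CH:1]=[S:5]`. As drawn, from left to right, this step is a six-electron ring opening of a 2H-thiopyran, in which the bond from sulfur to the saturated ring carbon breaks, to an open-chain thiocarbonyl compound with a cis middle double bond.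

Reading the two sides against each other: S5-C3 breaks, S5-C1 rises to a double bond, C3-C9 rises to a double bond and C6-C2 rises to a double bond. C9-C6 drops to a single bond, and C2-C1 drops to a single bond.

Before any numbers, here is what a forecaster expected from the structures alone. The forecaster reasoned that a carbon-sulfur single bond to a tertiary carbon should be weak, so the opening should not be very costly. The forecaster thought that the two methyl groups on C3 would lower the barrier somewhat. The forecaster expected the pentafluorophenyl group on C9 to help by extending the conjugation of the open chain. One would expect the weak carbon-sulfur double bond of the open chain to leave the product not strongly favoured, and the transition state should then be central, roughly midway along the path. The forecaster concluded that the opening would run in a single stage with one transition state and no intermediate.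

Now the path, from the reactant end onward. Unless something else is named, an energy here is an electronic energy at B3LYP-D3(BJ)/def2-SVP in the gas phase, and a barrier is counted from the minimum at the reactant end of the path. Bond orders are Wiberg bond orders in the IAO basis.

Look at S5-C3 on the climb: 25% into the stretch of the path in which the bonds change, the electronic energy at B3LYP-D3(BJ)/def2-SVP in the gas phase stands at 15.1 kcal/mol above the minimum at the reactant end of the path; S5-C3 is 2.23 Å long (bond order 0.74).

Where does the transition state lie? The transition state comes at 65% of the stretch of the path in which the bonds change. The blind forecast that the transition state would be central does not hold: judged by how far the bond change has come at the transition state, 76% (under 40% early, over 60% late), the transition state is late; the per cent of the stretch says where it lies on the way, which is another measure.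

How high is that saddle point? For it the calculation has a 29.7 kcal/mol barrier in electronic energy above the minimum at the reactant end of the path at ωB97M-V/def2-TZVP//B3LYP-D3(BJ)/def2-SVP in the gas phase. The same saddle point carries a 22.2 kcal/mol barrier in electronic energy above the minimum at the reactant end of the path at B3LYP-D3(BJ)/def2-SVP in the gas phase. On the height, the blind forecast of 30.0 kcal/mol for the barrier in electronic energy above the minimum at the reactant end of the path at B3LYP-D3(BJ)/def2-SVP in the gas phase came out 7.8 kcal/mol too high.

As for the shape of the path, the blind forecast that the path would run in one stage holds: the path has a single stage.

Back to S5-C3 once more: 98% into the stretch of the path in which the bonds change, the electronic energy at B3LYP-D3(BJ)/def2-SVP in the gas phase stands at 20.9 kcal/mol above the minimum at the reactant end of the path; S5-C3 is 3.00 Å long (bond order 0.08). At 98% of that stretch the path is not yet at its end: the energy there lies 2.0 kcal/mol above the minimum at the product end of the path. The step as drawn has a reaction energy of 18.9 kcal/mol in electronic energy between the minima at the two ends of the path at B3LYP-D3(BJ)/def2-SVP in the gas phase.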